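`COC(=O)c1ccc([C@@H:9]2[CH:7]=[CH:3][S:6]2)cc1`

The bonds to examine are S6-C9, S6-C3, C7-C9 and C3-C7 in `COC(=O)c1ccc([C@@H:9]2[CH:7]=[CH:3][S:6]2)cc1>>COC(=O)c1ccc(/[CH:9]=[CH:7]/[CH:3]=[S:6])cc1`. The reactant contains a four-membered ring. In the drawn structures, S6-C9 breaks and that ring opens. S6-C3 rises to a double bond, C7-C9 rises to a double bond, and C3-C7 drops to a single bond. C9 carries one hydrogen and a benzene ring, and an ester group stands para to C9 on that ring. C3 and C7 carry one hydrogen each, and S6 carries no substituent. The step drawn here, read from left to right, is a four-electron ring opening of a 2H-thiete.

How far has the breaking bond stretched at the transition state? The optimised geometries have S6-C9 measuring 1.91 Å at the reactant end of the path and S6-C9 measuring 2.48 Å at the transition state. This saddle point has a single imaginary frequency of 362i cm-1. How far has each bond changed, and where between reactant and product does the saddle point lie? For these questions, the charges are IAO charges and the bond orders are of Wiberg's kind, in the IAO basis, at B3LYP-D3(BJ)/def2-SVP. The breaking bond shows an S6-C9 bond order of 0.53 at the transition state, and S6-C9 has made 50% of its change in bond order. Along the chain of atoms that stays connected, the calculation shows an S6-C3 bond order of 1.34, a C7-C9 bond order of 1.22 and a C3-C7 bond order of 1.63. This is a central transition state. The path runs in one stage.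

Which end of the breaking bond takes up electron density on the way to the saddle point? The sulfur end, S6, carries 0.10 e on S6 at the reactant end of the path and -0.08 e on S6 at the transition state. The carbon end, C9, carries -0.14 e on C9 at the reactant end of the path and -0.04 e on C9 at the transition state.

How high is the climb to this point, and where does the step end? Here, energies are given in electronic energy at ωB97M-V/def2-TZVP//B3LYP-D3(BJ)/def2-SVP in the gas phase and a barrier is counted from the minimum at the reactant end of the path, unless something else is named. The calculation gives a barrier of 22.9 kcal/mol above the minimum at the reactant end of the path, in electronic energy at ωB97M-V/def2-TZVP//B3LYP-D3(BJ)/def2-SVP in the gas phase. The step closes with a reaction energy of -4.6 kcal/mol between the minima at the two ends of the path, in electronic energy at ωB97M-V/def2-TZVP//B3LYP-D3(BJ)/def2-SVP in the gas phase.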